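Question: for the addition of `[CH2:4]=[N+:3]=[N-:6]` to `[CH2:5]=[C:9](C)[N+](=O)[O-]`, what does the barrier come to at each of several levels of theory applied to one set of optimised structures?

Two new bonds have to be made, C4-C5 and N6-C9, and no bond of the drawn structures is broken outright. C4 is the methylene carbon of the diazo compound `[CH2:4]=[N+:3]=[N-:6]`, and N6 is its terminal nitrogen, which carries the formal negative charge; N3 lies between them with the formal positive charge. In the alkene `C[C:9]([N+](=O)[O-])=[CH2:5]`, C5 is the unsubstituted methylene end, while C9 bears both the methyl group and the nitro group. As drawn, C4-N3 drops to a single bond, and C5-C9 drops to a single bond as well. The product `C[C@@:9]1([N+](=O)[O-])[N:6]=[N:3][CH2:4][CH2:5]1` is a ring of five atoms in which the formal charges on the two nitrogen atoms are gone and C9 has become a stereocentre. At the saddle point the reacting atoms C4, N3, N6, C9 and C5 form a ring of five atoms.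

The saddle point and the minima on both sides were optimised at B3LYP-D3(BJ)/def2-SVP in the gas phase; every other level is a single point on those structures. As for the convention, barriers are counted from the separated molecules; unless something else is named they are given in electronic energy, in the gas phase, at B3LYP-D3(BJ)/def2-SVP.

How far is the barrier displaced when one leaves the level of the geometries, and in which direction? Taking the nearest relative by name to start with, going from B3LYP-D3(BJ)/def2-SVP to B3LYP/6-31G(d)//B3LYP-D3(BJ)/def2-SVP, in electronic energy in the gas phase, raises the barrier, counted from the separated molecules, by 4.5 kcal/mol. For the next name in the series, going from B3LYP-D3(BJ)/def2-SVP to PBE0-D3(BJ)/def2-SVP//B3LYP-D3(BJ)/def2-SVP, in electronic energy in the gas phase, moves the barrier, counted from the separated molecules, by 0.9 kcal/mol, which counts as about the same. Next, going from B3LYP-D3(BJ)/def2-SVP to M06-2X/6-311+G(d,p)//B3LYP-D3(BJ)/def2-SVP, in electronic energy in the gas phase, raises the barrier, counted from the separated molecules, by 1.6 kcal/mol. Among the two range-separated names, going from B3LYP-D3(BJ)/def2-SVP to ωB97X-D/def2-SVP//B3LYP-D3(BJ)/def2-SVP, in electronic energy in the gas phase, raises the barrier, counted from the separated molecules, by 3.1 kcal/mol. Finally, going from B3LYP-D3(BJ)/def2-SVP to ωB97M-V/def2-TZVP//B3LYP-D3(BJ)/def2-SVP, in electronic energy in the gas phase, raises the barrier, counted from the separated molecules, by 3.8 kcal/mol.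

What, then, are the barriers themselves? The level of the geometries has a barrier in electronic energy above the separated molecules at B3LYP-D3(BJ)/def2-SVP in the gas phase that comes to 5.6 kcal/mol. The single points give, in the order used above, a barrier in electronic energy above the separated molecules at B3LYP/6-31G(d)//B3LYP-D3(BJ)/def2-SVP in the gas phase that comes to 10.1 kcal/mol. Then comes a barrier in electronic energy above the separated molecules at PBE0-D3(BJ)/def2-SVP//B3LYP-D3(BJ)/def2-SVP in the gas phase that comes to 4.7 kcal/mol. The third single point yields a barrier in electronic energy above the separated molecules at M06-2X/6-311+G(d,p)//B3LYP-D3(BJ)/def2-SVP in the gas phase that comes to 7.2 kcal/mol. The fourth has a barrier in electronic energy above the separated molecules at ωB97X-D/def2-SVP//B3LYP-D3(BJ)/def2-SVP in the gas phase that comes to 8.7 kcal/mol. The series closes with a barrier in electronic energy above the separated molecules at ωB97M-V/def2-TZVP//B3LYP-D3(BJ)/def2-SVP in the gas phase that comes to 9.4 kcal/mol.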